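Bonds to make and break, by label, in `CC/[N:6]=[CH:9]/[C:3]#N>>[H]/[C-:9]=[N+:6](\CC)[C:3]#N`: N6-C3 forms, C9-C3 breaks. The class of this step gathers steps that start from one molecule, drawn from two public data sets and recomputed alike, in each of which, as here, a carbon-nitrogen bond forms and a carbon-carbon bond breaks. For the class it counts which bonds change and which of them share an atom, nothing else in the molecule; no member has more than 10 non-hydrogen atoms.

The reactant is an open-chain imine with six non-hydrogen atoms, uncharged as drawn. N6 has two neighbours: the methylene carbon of an ethyl group, by a single bond, and C9, by a double bond. C9 has three: N6, one hydrogen and C3. C3 is the carbon of a cyano group, singly bonded to C9 and triple-bonded to a terminal nitrogen. One molecule rearranges to one molecule of the same formula: the cyano group passes from C9 to N6, attached through C3 at both ends. At the saddle point C3, N6 and C9 form a ring of three atoms. New in the product are two formal charges: N6, now with three neighbours, bears a plus charge, and C9, now with two, N6 and its hydrogen, bears a minus charge.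

Both barriers are electronic energies in the gas phase, counted from the minimum at the reactant end of the path, on geometries from B3LYP-D3(BJ)/def2-SVP. -1.1 kcal/mol: by so much this step's barrier moves from B3LYP/def2-SVP, 87.0 kcal/mol, to B3LYP-D3(BJ)/def2-SVP, 85.9 kcal/mol. That move has a median of -0.3 kcal/mol in its class (297 steps computed alike) and runs from -1.0 kcal/mol to +0.4 kcal/mol in eight of ten: this step lies under the lower end of that span. In the median the class hardly moves, by -0.3 kcal/mol: what matters is the allowance; what carries over to a next step computed alike is the barrier at B3LYP/def2-SVP plus the class's median, with an allowance of 0.7 kcal/mol, as an estimate of the barrier at B3LYP-D3(BJ)/def2-SVP: the sum lay that near in eight of ten or more of the steps counted. With nothing added this step's barriers at B3LYP/def2-SVP and at B3LYP-D3(BJ)/def2-SVP lie 1.1 kcal/mol apart; the class's median added gives a sum of 86.7 kcal/mol, 0.8 kcal/mol away: outside the allowance. This step belongs to the 297 steps counted.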